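Trace the step `CCC[C:9]1([C:7](=[O:2])[N-:6][Br:1])CC1>>CCC[C:9]1([N:6]=[C:7]=[O:2])CC1.[Br-:1]` along its path, and state where the transition state lies, how high it stands and how its bonds change in sequence.

C9-N6 has to form, while C9-C7 and N6-Br1 have to break. The step drawn here, read from left to right, is a Hofmann rearrangement of an N-haloamide anion to an isocyanate and a halide ion. As drawn, the reactant `CCC[C:9]1([C:7](=[O:2])[N-:6][Br:1])CC1` holds a three-membered ring and a propyl chain. C9 is the ring atom that bears that chain and the carbonyl carbon C7. C7 carries O2 and N6, and N6, which bears the formal negative charge, is bonded to Br1. On the right of the arrow, the isocyanate `CCC[C:9]1([N:6]=[C:7]=[O:2])CC1` has N6 on C9, and C7 stands between N6 and O2 with a double bond to each. Br1 has gone off as the bromide ion `[Br-]`. C9 and N6 are both bonded to C7 in the reactant, so the migrating carbon travels between two neighbouring atoms, from C7 to N6. C7-N6 rises to a double bond.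

Unless something else is named, barriers are counted from the minimum at the reactant end of the path and given in electronic energy, in a conductor-like polarizable continuum model of water, at B3LYP-D3(BJ)/ma-def2-SVP (with p functions on hydrogen); the geometries were optimised in that medium too. Charges are IAO charges and bond orders are Wiberg bond orders in the IAO basis.

Take the three bonds C9-N6, C9-C7 and N6-Br1 at a point near the reactant side of the stretch: 2% of the way along the stretch of the path in which the bonds change, the electronic energy at B3LYP-D3(BJ)/ma-def2-SVP (with p functions on hydrogen) in a conductor-like polarizable continuum model of water lies 4.8 kcal/mol above the minimum at the reactant end of the path; C9-N6 measures 2.34 Å (bond order 0.04), C9-C7 measures 1.57 Å (0.87), N6-Br1 measures 2.10 Å (0.85).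

Where does the transition state lie? The transition state lies at 39% of the stretch of the path in which the bonds change. How high does it stand? The calculation gives a barrier that comes to 14.7 kcal/mol above the minimum at the reactant end of the path, in electronic energy at B3LYP-D3(BJ)/ma-def2-SVP (with p functions on hydrogen) in a conductor-like polarizable continuum model of water, and next to it a barrier that comes to 19.2 kcal/mol above the minimum at the reactant end of the path, in electronic energy at ωB97M-V/def2-TZVP//B3LYP-D3(BJ)/ma-def2-SVP (with p functions on hydrogen) in a conductor-like polarizable continuum model of water. How far have the bonds changed at that saddle point? The three forming and breaking bonds have made 42% of their change in bond order at the transition state, on average: by that measure (under 40% early, over 60% late) it is central; where it lies on the way, in per cent of the stretch, is another measure. And how does N6-Br1 stand there against the two bonds at C9? N6-Br1 is further along than C9-N6 at the transition state, and N6-Br1 is further along than C9-C7 at the transition state.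

Do the bonds change together or one after the other? Along the path C9-N6 lags behind N6-Br1, and along the path C9-C7 lags behind N6-Br1. At what point does each bond reach the middle of its change? N6-Br1 reaches half of its change at 33% of the stretch of the path in which the bonds change, C9-C7 reaches half of its change at 48% of that stretch, and C9-N6 reaches half of its change at 53% of that stretch. In the calculation, the path runs in one stage.

Turn again to C9-N6, C9-C7 and N6-Br1: 97% of the way along the stretch of the path in which the bonds change, the electronic energy at B3LYP-D3(BJ)/ma-def2-SVP (with p functions on hydrogen) in a conductor-like polarizable continuum model of water lies 27.3 kcal/mol below the minimum at the reactant end of the path; C9-N6 measures 1.49 Å (bond order 0.88), C9-C7 measures 2.15 Å (0.05), N6-Br1 measures 3.15 Å (0.01). From the point at 97% of that stretch the energy has 17.0 kcal/mol yet to fall to the minimum at the product end of the path. The step as a whole has a reaction energy of -44.3 kcal/mol between the minima at the two ends of the path, in electronic energy at B3LYP-D3(BJ)/ma-def2-SVP (with p functions on hydrogen) in a conductor-like polarizable continuum model of water.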